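Reading this as a synthetic chemist, I start with what hangs on the ring in this step: `C[C@@H:1]1[C:4](=[O:6])[CH2:9][CH:8]=[C:7]1c1ccc(Cl)cc1>>C/[CH:1]=[C:7](/c1ccc(Cl)cc1)[CH:8]=[CH2:9].[C-:4]#[O+:6]`. The five-membered ring holds a ketone, with C4 as the carbonyl carbon and O6 as its oxygen. On one side of C4 sits C1, which carries a methyl group; on the other side sits the methylene carbon C9. C1 is also bonded to C7, which carries the chlorophenyl group and shares the ring double bond with C8.

The step drawn here, read from left to right, is a cheletropic loss of carbon monoxide from a cyclic ketone to a diene.

C1-C4 and C9-C4 break, which frees C4 and O6 as carbon monoxide. C1-C7 rises to a double bond, C8-C9 rises to a double bond, C4-O6 rises to a triple bond, and C7-C8 drops to a single bond. The saddle point and the minima on both sides were optimised at B3LYP-D3(BJ)/def2-SVP in the gas phase, and every other level here is a single point on those geometries. How high is the barrier at the level that found them? What do the two other levels give for this saddle point, and how far do their numbers lie from the first?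

To fix the terms, what follows is electronic energy at B3LYP-D3(BJ)/def2-SVP in the gas phase wherever nothing else is named, with each barrier counted from the reactant at its lowest located minimum. For opening this ring and releasing the carbon monoxide, the calculation arrives at a barrier in electronic energy above the reactant at its lowest located minimum at B3LYP-D3(BJ)/def2-SVP in the gas phase that comes to 57.0 kcal/mol. On the same set of geometries, a second level brings a barrier in electronic energy above the reactant at its lowest located minimum at B3LYP/6-31G(d)//B3LYP-D3(BJ)/def2-SVP in the gas phase that comes to 55.9 kcal/mol. The third level brings a barrier in electronic energy above the reactant at its lowest located minimum at ωB97X-D/6-311+G(d,p)//B3LYP-D3(BJ)/def2-SVP in the gas phase that comes to 61.9 kcal/mol.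

Now the whole change, from the ketone to the diene and carbon monoxide. The level of the geometries gives a reaction energy in electronic energy between the separate, relaxed molecules of the two sides at B3LYP-D3(BJ)/def2-SVP in the gas phase that comes to 31.6 kcal/mol. The second level brings a reaction energy in electronic energy between the separate, relaxed molecules of the two sides at B3LYP/6-31G(d)//B3LYP-D3(BJ)/def2-SVP in the gas phase that comes to 27.3 kcal/mol. The third brings a reaction energy in electronic energy between the separate, relaxed molecules of the two sides at ωB97X-D/6-311+G(d,p)//B3LYP-D3(BJ)/def2-SVP in the gas phase that comes to 30.2 kcal/mol.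

Back to the barrier, level by level. Set against B3LYP-D3(BJ)/def2-SVP, B3LYP/6-31G(d)//B3LYP-D3(BJ)/def2-SVP lowers the barrier, counted from the reactant at its lowest located minimum, by 1.1 kcal/mol, both in electronic energy in the gas phase. Turning to the remaining level, set against B3LYP-D3(BJ)/def2-SVP, ωB97X-D/6-311+G(d,p)//B3LYP-D3(BJ)/def2-SVP raises the barrier, counted from the reactant at its lowest located minimum, by 5.0 kcal/mol, both in electronic energy in the gas phase.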